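The two molecules are `O[NH:7][CH3:2]` and `C[C:3]#[N:1]`. In the hydroxylamine, N7 carries a hydroxyl group, the hydrogen H7 and the carbon C2, and C2 is a methyl carbon, one of whose hydrogens is H2. In the nitrile, C3 carries a methyl group and is triply bonded to N1. The products are `O[N:7]=[CH2:2]` and `C/[CH:3]=[N:1]/[H]`.

Reading the drawn structures side by side gives the list of changes. Two bonds to hydrogen break, C2-H2 and N7-H7. Two bonds to hydrogen form, H2-C3 and H7-N1. C2-N7 rises to a double bond, and C3-N1 drops to a double bond. Both hydrogens leave one molecule and arrive on the other, one at each end of the cyano group. The reacting atoms C2, H2, C3, N1, H7 and N7 form a ring of six atoms at the transition state.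

Three things are open. Do the two hydrogens travel together, or does one cross while the other waits? Where on the path does the transition state lie? How high is the barrier?

Two conventions are needed to follow the path. On the bonds, charges are IAO charges and bond orders are Wiberg bond orders in the IAO basis. On the energies, what follows is electronic energy at B3LYP-D3(BJ)/def2-SVP in the gas phase wherever nothing else is named, with each barrier counted from the complex of the two partners.

Where do H2 and H7 stand on the reactant side of the climb, each measured against its old atom and its new one? The calculation finds that 24% into the stretch of the path in which the bonds change, the electronic energy at B3LYP-D3(BJ)/def2-SVP in the gas phase stands at 24.0 kcal/mol above the complex of the two partners; H2-C3 is 1.83 Å long (bond order 0.08), H7-N1 is 1.63 Å long (0.13), C2-H2 is 1.12 Å long (0.86), N7-H7 is 1.04 Å long (0.78).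

The next thing to look at is the same four distances further on, where each hydrogen lies between its two heavy atoms. There, 50% into that stretch the energy stands at 38.9 kcal/mol; H2-C3 is 1.29 Å long (bond order 0.59), H7-N1 is 1.17 Å long (0.59), C2-H2 is 1.48 Å long (0.33), N7-H7 is 1.39 Å long (0.32).

Now the question of sequence can be put to the two new bonds. In the computed path, along the path H7-N1 and H2-C3 change together. The same question goes to the two old bonds, and along the path C2-H2 and N7-H7 change together.

Where is the top of the climb? On this scale, the transition state lies at 46% of the stretch of the path in which the bonds change.

How high is it? The optimised saddle point corresponds to a barrier in electronic energy above the complex of the two partners at B3LYP-D3(BJ)/def2-SVP in the gas phase that comes to 41.5 kcal/mol. A single-point energy on the same geometries gives a barrier in electronic energy above the complex of the two partners at ωB97M-V/def2-TZVP//B3LYP-D3(BJ)/def2-SVP in the gas phase that comes to 51.1 kcal/mol.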